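I start at the reactant end, with every drawn bond still in place. The step as drawn is `[BH3-:8][NH3+:6].N#Cc1ccc([C:7](C(F)F)=[O:2])cc1>>[BH2:8][NH2:6].N#Cc1ccc([C@@H:7](C(F)F)[OH:2])cc1`. The step drawn here, read from left to right, is a transfer of two hydrogens from an amine borane to a carbonyl group.

I read the left side. In the amine borane, B8 is bonded to N6 and carries three hydrogens, H8 among them. N6 carries three hydrogens as well, H6 among them. Formal charges sit on both atoms: minus on B8, plus on N6. In the ketone, C7 is double-bonded to O2. C7 also carries a difluoromethyl group and a six-membered ring, and the cyano group stands on that ring at the position opposite C7.

Now the right side. The former H8 sits on C7 and the former H6 sits on O2. C7-O2 drops to a single bond. Boron and nitrogen have one hydrogen each taken away, and the formal charges are gone.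

I list the changes. H6-N6 breaks. B8-H8 breaks. H6-O2 forms. H8-C7 forms. That makes two bonds formed and two broken, with H6 going from N6 to O2 and H8 going from B8 to C7.

I fix my terms now. Barriers are counted from the complex of the two partners; unless something else is named they are given in electronic energy, in the gas phase, at B3LYP-D3(BJ)/def2-SVP. Bond orders are Wiberg bond orders in the IAO basis.

I take the four bonds at H6 and H8 now. In the calculation, at 1% of the stretch of the path in which the bonds change the electronic energy at B3LYP-D3(BJ)/def2-SVP in the gas phase is 2.7 kcal/mol above the complex of the two partners, with H6-O2 at 1.78 Å (bond order 0.07), H8-C7 at 2.03 Å (0.07), H6-N6 at 1.04 Å (0.82), B8-H8 at 1.24 Å (0.87).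

Where does the transition state lie? The transition state comes at 41% of the stretch of the path in which the bonds change. How far have the four bonds moved there? The four forming and breaking bonds have made 34% of their change in bond order at the transition state, on average: by that measure (under 40% early, over 60% late) it is early; where it lies on the way, in per cent of the stretch, is another measure. Which bond at H6 has moved further there? H6-O2 and H6-N6 are about equally far along at the transition state. And how does H8-C7 stand against the two bonds at H6? H8-C7 is further along than H6-O2 at the transition state, and H8-C7 is further along than H6-N6 at the transition state. And B8-H8? At the transition state, H6-O2 is less advanced than B8-H8, and B8-H8 is further along than H6-N6 at the transition state.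

How high is the barrier? The climb comes out as a barrier in electronic energy above the complex of the two partners at B3LYP-D3(BJ)/def2-SVP in the gas phase that comes to 5.8 kcal/mol. Beside it I set a barrier in electronic energy above the complex of the two partners at ωB97M-V/def2-TZVP//B3LYP-D3(BJ)/def2-SVP in the gas phase that comes to 8.6 kcal/mol.

Do H6-O2 and H6-N6 change together or one after the other? Along the path H6-O2 and H6-N6 change together. At what point of the stretch are the two bonds at H8 half changed? B8-H8 is half changed at 43% of the stretch of the path in which the bonds change, and H8-C7 is half changed at 44% of that stretch.

Now I look at O2 and C7, the two atoms that take up the hydrogens. Along the computed path, at 96% of the stretch of the path in which the bonds change the electronic energy at B3LYP-D3(BJ)/def2-SVP in the gas phase is 14.1 kcal/mol below the complex of the two partners, with H6-O2 at 0.98 Å (bond order 0.78), H8-C7 at 1.11 Å (0.84), H6-N6 at 1.90 Å (0.08), B8-H8 at 1.83 Å (0.08).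

At 96% of that stretch the path is not yet at its end: the energy there lies 8.2 kcal/mol above the minimum at the product end of the path. The calculation gives a reaction energy in electronic energy between the minima at the two ends of the path at B3LYP-D3(BJ)/def2-SVP in the gas phase that comes to -22.3 kcal/mol.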